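A: Which groups sit next to the metal in this step? `[Ni:2]([CH2:5][CH2:1]c1c(OC(C)C)cc(c(c1)F)N1C(=O)C(=C(C)C)OC1=O)(<-[P:4](C(C)(C)C)(C(C)(C)C)C(C)(C)C)[Br:6]>>[NiH:2]<-1(<-[P:4](C(C)(C)C)(C(C)(C)C)C(C)(C)C)([Br:6])<-[CH:1](c2c(OC(C)C)cc(c(F)c2)N2C(=O)OC(=C(C)C)C2=O)=[CH2:5]1`

B: The ligands on Ni2 at the start include tri-tert-butylphosphine and bromide. The alkyl group completes the set: C5 is bonded to Ni2, C1 is bonded to C5, and C1 carries H1 and an aryl ring. That ring bears an isopropoxy group, a fluorine and, through nitrogen, an oxazolidinedione ring with an isopropylidene group.

A: How is H1 held at the start?

B: At the start H1 and C1 are held by Ni2 in an agostic contact that is not drawn.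

A: And what is the step?

B: What happens here is the loss of a beta hydrogen from a nickel alkyl to the metal. In the drawing Ni2-H1 forms, and C1-H1 breaks; C1 joins Ni2 as part of the bound alkene.

A: Both geometries and energies rest on a neural network potential named OrbMol v2.

B: At the start C5 stands across Ni2 from P4, at the end the former H1 from Br6, and no rearranged form was computed.

A: The forecaster saw the structures, the type of step, the method and a remark on the start, but no number. The forecaster took the agostic contact to mean that much of the cost of bringing the carbon-hydrogen bond to the metal was already paid, leaving a short slide of H1 onto Ni2 while C5-C1 tightened toward a double bond. It saw an electron-poor nickel centre with a compact, strong acceptor orbital, and a benzylic C1 whose bond to H1 was weakened, and both features pointed to a low barrier. It liked the end form, with the strongly donating hydride opposite the weakly donating bromide. It also assumed, mistakenly, that the alkene had to sit beside the huge phosphine, with the ortho isopropoxy aryl adding crowding; in fact a hydride opposite the bromide leaves the alkene opposite the phosphine. Recalling that nickel hydrides with a bound alkene tend to lie slightly above the agostic alkyl, it judged the step mildly uphill, with a late saddle point. The forecaster reasoned that a late saddle point put the bond from H1 to Ni2 a little beyond a finished hydride bond.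

B: Where does H1 go in the calculation?

A: Ni2-H1 passes from 1.61 Å through 1.43 Å in the transition structure to 1.42 Å. The guess for Ni2-H1 at the saddle point, 1.49 Å, ended up 0.06 Å too long.

B: And the carbon it leaves?

A: C1-H1 is 1.21 Å before the step, and Ni2-C1 is 2.11 Å before the step. The saddle-point length of C1-H1 is left out, as the method fixes it less well.

B: What do the other bonds do?

A: Ni2-C5 moves from 1.89 Å before the step to 2.02 Å in the transition state. Ni2-P4 is 2.33 Å before the step, 2.25 Å at the transition state and 2.19 Å after the step. Before the step Ni2-Br6 is 2.31 Å, at the transition state 2.37 Å, after the step 2.40 Å. At the transition state C5-C1 reads 1.39 Å; it is 1.47 Å before the step and 1.36 Å after the step.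

B: And the energies?

A: OrbMol v2 approximates ωB97M-V/def2-TZVPD; a small network taught at this level on like steps corrected its electronic energies. All three points were computed with paired spins, as a singlet. Counting starts at the first minimum, in gas-phase electronic energy. The path crosses a 2.5 kcal/mol barrier. The path began from one starting conformer. On the barrier the forecaster gave 6.0 kcal/mol, which is 3.5 kcal/mol too high.

B: Where does it finish?

A: The step ends 1.1 kcal/mol above its start. The guess for end minus start, 3.0 kcal/mol, turned out 1.9 kcal/mol too high.

B: How firm is that picture of the barrier?

A: Electronic energies contain no zero-point energy, while a hydrogen moves in this step. Counting zero-point energy, less than one kcal/mol is left of the reverse barrier. In one direction, forward or back, the barrier is near the method's error.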